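The bonds that have to be made and broken carry their atom labels in `C[c:3]1nc[cH:9][n:4][n:7]1.COC(C)(C)[C:2]#[CH:6]>>COC(C)(C)[c:2]1[c:3](C)nc[cH:9][cH:6]1.[N:4]#[N:7]`. As drawn, from left to right, this step is a Diels-Alder reaction of a triazine or pyridazine with an alkyne in which dinitrogen leaves in the same kinetic step. From the saddle point the path followed at this level leads down to the aromatic ring and dinitrogen and passes the bicyclic adduct's geometry without stopping at a minimum. C3-C2 and C9-C6 are the new bonds on the product side, and C3-N7 and N4-C9 are gone. The triazine `C[c:3]1nc[cH:9][n:4][n:7]1` is a six-membered ring of three nitrogen and three carbon atoms, in which N4 and N7 are neighbours, N7 is bonded to C3 and N4 is bonded to C9. C3 carries a methyl group and is also bonded to the third ring nitrogen. C9 carries a hydrogen atom and is bonded to the remaining ring carbon, which joins that third nitrogen. The alkyne `[CH:6]#[C:2]C(C)(C)OC` has C6 as its terminal carbon, which carries a hydrogen atom, while C2 carries a carbon bearing two methyl groups and a methoxy group. On the product side stands the pyridine `COC(C)(C)[c:2]1[cH:6][cH:9]cn[c:3]1C`, whose six-membered ring holds five carbon atoms and one nitrogen, and that nitrogen is bonded to C3. The second product, `[N:4]#[N:7]`, is made of N4 and N7, with N7-N4 as a triple bond. C2-C6, a triple bond in the alkyne, is a ring bond in the pyridine. Electronic energies in the gas phase are used throughout; both levels are run on one set of geometries, from B3LYP-D3(BJ)/def2-SVP; each reaction energy is taken between the separate, relaxed molecules of the two sides. For this step the calculation gives a reaction energy of -95.5 kcal/mol at B3LYP-D3(BJ)/def2-SVP and of -96.6 kcal/mol at ωB97M-V/def2-TZVP: a shift of -1.1 kcal/mol. For this class (296 counted steps), the shift has its median at -1.8 kcal/mol; -2.9 kcal/mol to -1.0 kcal/mol holds eight of ten; this step, one of those counted, lies inside that span. For a further step in this class, the class's rule gives that step's reaction energy at ωB97M-V/def2-TZVP as the one at B3LYP-D3(BJ)/def2-SVP less 1.8 kcal/mol; 1.1 kcal/mol is the margin (how far that span reaches from its median); it is the shift's spread that the margin measures: how near either level comes to the true value is another matter; a margin of more than half the median (1.1 kcal/mol on 1.8 kcal/mol) leaves the sign of the shift settled in eight cases of ten and its size open between -2.9 kcal/mol and -1.0 kcal/mol: what carries over is which way, not how far. This step by the rule: -95.5 kcal/mol less 1.8 kcal/mol comes to -97.3 kcal/mol; at ωB97M-V/def2-TZVP the calculation gives -96.6 kcal/mol; the two values lie 0.7 kcal/mol apart, inside the margin; without the median shift the two values lie 1.1 kcal/mol apart.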